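How does the barrier of the ring closure between `[S-:1][N+:4]#[C:7]c1ccccc1` and `C/[CH:5]=[CH:8]\c1ccoc1` change when the 3-furyl group on C8 is replaced by a methoxy group, as in `C/C=C\OC`?

Two bonds have to be made, C7-C5 and S1-C8, and the drawing shows no bond that breaks outright. C5-C8 drops to a single bond, and C7-N4, drawn triple in the reactant, stands double in the product. The whole change reads `c1ccc([C:7]#[N+:4][S-:1])cc1.C/[CH:5]=[CH:8]\c1ccoc1>>C[C@H:5]1[C:7](c2ccccc2)=[N:4][S:1][C@H:8]1c1ccoc1` for the 3-furyl member and `c1ccc([C:7]#[N+:4][S-:1])cc1.CO/[CH:8]=[CH:5]\C>>CO[C@H:8]1[S:1][N:4]=[C:7](c2ccccc2)[C@H:5]1C` for the methoxy member. The labels sit alike in both: S1 goes to C8, and C7 goes to C5.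

The varied group stands directly on a reacting atom. C8 gains a bond to S1, and its substituent is joined to it through a ring carbon in the 3-furyl member and through oxygen in the methoxy member. C5 carries a methyl group in both members and C7 carries a phenyl ring in both, and these stay untouched by the change.

Three questions are open. What does the exchange on C8 do to the barrier? What happens at the transition state, at the new bond on C8 and then at the one on C5? Where does the step end?

For the energies, energies are given in electronic energy at ωB97M-V/def2-TZVP//B3LYP-D3(BJ)/def2-SVP in the gas phase and a barrier is counted from the separated molecules, unless something else is named. Set side by side, from the methoxy member to the 3-furyl member the barrier in electronic energy above the separated molecules at ωB97M-V/def2-TZVP//B3LYP-D3(BJ)/def2-SVP in the gas phase goes up by 2.5 kcal/mol, from 9.1 kcal/mol to 11.6 kcal/mol.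

Now the transition states. The bond to ask about is S1-C8, the one that reaches the carbon with the varied group, and then C7-C5. To judge how far each has come, note that by bond order is meant the Wiberg bond order in the IAO basis, at B3LYP-D3(BJ)/def2-SVP. On the position along the path, the transition state is early in both members. For the progress of the bonds, the two members are about the same in the mean share of their change in bond order that the two forming bonds have made, the share of its change in bond order that C7-C5 has made and the share of its change in bond order that S1-C8 has made, all at the transition state.

How evenly do the two new bonds change in each member? On this measure, the synchronicity at the transition state of the methoxy member, 0.77, is smaller than that at the transition state of the 3-furyl member, 0.83.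

The step ends in `C[C@H]1C(c2ccccc2)=NS[C@H]1c1ccoc1` and `CO[C@H]1SN=C(c2ccccc2)[C@H]1C`, each with a ring of five atoms. For the two ends of the path, the reaction energy in electronic energy between the separate, relaxed molecules of the two sides at ωB97M-V/def2-TZVP//B3LYP-D3(BJ)/def2-SVP in the gas phase for the methoxy member, -49.7 kcal/mol, and that for the 3-furyl member, -49.7 kcal/mol, are about the same.

A final look goes to the energies taken at the method of the optimised geometries themselves: the barrier in electronic energy above the separated molecules at B3LYP-D3(BJ)/def2-SVP in the gas phase for the 3-furyl member, 6.3 kcal/mol, is higher than that for the methoxy member, 3.5 kcal/mol.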